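How high is the barrier of this step, and what does that number stand for?

Let us begin with the structures as drawn: `C[N:2]([CH2:7][CH:4]=[CH2:3])[C:5](c1cc(F)cc(F)c1)=[CH2:8]>>C/[N:2]=[C:5](/c1cc(F)cc(F)c1)[CH2:8][CH2:3][CH:4]=[CH2:7]`. N2 carries a methyl group and the allyl chain of C7, C4 and C3, which ends in the methylene C3. N2 is also bonded to C5. C5 bears a phenyl ring with two fluorines and the terminal methylene C8. Comparing the two sides, C8-C3 forms and N2-C7 breaks. C5-N2 rises to a double bond, and C7-C4 rises to a double bond. C8-C5 drops to a single bond, and C4-C3 drops to a single bond.

The step drawn here, read from left to right, is a Claisen-type [3,3]-sigmatropic rearrangement of an allyl vinyl or allyl aryl ether, sulfide or amine.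

At the saddle point the reacting atoms form a ring of six atoms, in a chair shape.

Before any number, consider how a blind forecaster reasoned from these structures. The forecaster thought that conjugation with the aryl ring would be partly lost at the saddle point. It reasoned that the imine would regain conjugation with the same ring. The forecaster reasoned that the electron-withdrawing fluorines would weaken the enamine stabilisation of the reactant. It expected this nitrogen step to be somewhat easier than the all-carbon version. The forecaster reasoned that a carbon-nitrogen double bond and a carbon-carbon single bond would be worth more than a carbon-carbon double bond and a carbon-nitrogen single bond. It expected imine formation to carry the step downhill.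

Now we need numbers, and a number needs a convention. Here the level is ωB97M-V/def2-TZVP//B3LYP-D3(BJ)/def2-SVP in the gas phase, energies are told in electronic energy and a barrier is measured from the reactant at its lowest located minimum, save where something else is named. In the calculation, the saddle point has a 37.0 kcal/mol barrier above the reactant at its lowest located minimum, in electronic energy at ωB97M-V/def2-TZVP//B3LYP-D3(BJ)/def2-SVP in the gas phase. The blind forecast of 27.0 kcal/mol for the barrier in electronic energy above the reactant at its lowest located minimum at ωB97M-V/def2-TZVP//B3LYP-D3(BJ)/def2-SVP in the gas phase proved 10.0 kcal/mol too low.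

The same structures can be taken to other levels of theory, and that is the next thing to look at. One set of structures, the saddle point and the minima on both sides as optimised at B3LYP-D3(BJ)/def2-SVP, gives a barrier in electronic energy above the reactant at its lowest located minimum in the gas phase of 32.6 kcal/mol at B3LYP-D3(BJ)/def2-SVP, 33.4 kcal/mol at B3LYP/6-31G(d), 32.2 kcal/mol at B3LYP-D3(BJ)/def2-TZVP, 37.8 kcal/mol at ωB97X-D/6-311+G(d,p) and 37.0 kcal/mol at ωB97M-V/def2-TZVP. Let us now take these values one at a time against the level of the geometries. Starting with the first comparison, set against B3LYP-D3(BJ)/def2-SVP, B3LYP/6-31G(d)//B3LYP-D3(BJ)/def2-SVP moves the barrier, counted from the reactant at its lowest located minimum, by 0.8 kcal/mol: the two values count as about the same; both barriers are in electronic energy in the gas phase. Next, set against B3LYP-D3(BJ)/def2-SVP, B3LYP-D3(BJ)/def2-TZVP//B3LYP-D3(BJ)/def2-SVP moves the barrier, counted from the reactant at its lowest located minimum, by 0.4 kcal/mol: the two values count as about the same; both barriers are in electronic energy in the gas phase. The third comparison is a different case: set against B3LYP-D3(BJ)/def2-SVP, ωB97X-D/6-311+G(d,p)//B3LYP-D3(BJ)/def2-SVP raises the barrier, counted from the reactant at its lowest located minimum, by 5.2 kcal/mol; both barriers are in electronic energy in the gas phase.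

Where does the step lead? The calculation gives a -6.8 kcal/mol reaction energy between the minima at the two ends of the path, in electronic energy at ωB97M-V/def2-TZVP//B3LYP-D3(BJ)/def2-SVP in the gas phase. The same path carries a -6.7 kcal/mol reaction energy between the minima at the two ends of the path, in electronic energy at B3LYP-D3(BJ)/def2-SVP in the gas phase. The step also has a -6.4 kcal/mol reaction energy between the reactant and the product, each at its lowest located minimum, in electronic energy at ωB97M-V/def2-TZVP//B3LYP-D3(BJ)/def2-SVP in the gas phase. The blind forecast of -17.0 kcal/mol for the reaction energy in electronic energy between the reactant and the product, each at its lowest located minimum at ωB97M-V/def2-TZVP//B3LYP-D3(BJ)/def2-SVP in the gas phase proved 10.6 kcal/mol too low.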